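As drawn, the reactant `C1O[C@H]2[C@H:7]3[O:6][C@@H]1[C@@H:2]23` holds a three-membered carbon ring fused into a cage with two ether oxygens. C7 is one corner of that small ring; it carries H7 and is bonded to the ring oxygen O6. C2 is a neighbouring corner of the same small ring and bears one hydrogen of its own. In the product `C1O[C@H]2[C-:7]=[O+:6][C@@H]1[CH2:2]2` the small ring is gone. C7-C2 breaks, C7-H7 breaks, and C2-H7 forms, so that C2 becomes a methylene carbon. C7 is left with two neighbours only, drawn with a negative formal charge, and O6 beside it is drawn with a positive one. C7-O6 rises to a double bond in the drawing. The whole change is `C1O[C@H]2[C@H:7]3[O:6][C@@H]1[C@@H:2]23>>C1O[C@H]2[C-:7]=[O+:6][C@@H]1[CH2:2]2`.

What would one expect from these structures alone? The forecaster reasoned that the reverse of this step should be an easy insertion of a divalent carbon into a bond between carbon and hydrogen, and that the forward barrier should therefore be about the energy cost of the step plus a small remainder. It expected donation from O6 to soften the cost of the divalent carbon, and it expected the opening of the small ring to help as well. The forecaster thought that the carbon-carbon bond would lengthen first, and that H7 would migrate only once that separation had gone some way. The forecaster concluded that a costly step of this kind should have a transition state like the product, hence a late one. With cleavage and hydrogen shift apart in time, the path would then run in two stages through its single saddle point.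

Two conventions are needed to follow the path. On energies: unless something else is named, an energy here is an electronic energy at B3LYP-D3(BJ)/def2-SVP in the gas phase, and a barrier is counted from the minimum at the reactant end of the path. On bonds: by bond order is meant the Wiberg bond order in the IAO basis.

The place to look near the reactant end is the triangle of C7, C2 and H7, the ring of three named atoms that the transition state is built on. There, at 9% of the stretch of the path in which the bonds change the electronic energy at B3LYP-D3(BJ)/def2-SVP in the gas phase is 42.2 kcal/mol above the minimum at the reactant end of the path, with C2-H7 at 1.82 Å (bond order 0.05), C7-H7 at 1.12 Å (0.87), C7-C2 at 1.79 Å (0.83).

The next thing to ask is where the summit stands. The top of the computed path corresponds to a barrier in electronic energy above the minimum at the reactant end of the path at B3LYP-D3(BJ)/def2-SVP in the gas phase that comes to 60.0 kcal/mol. A single-point energy on the same geometries yields a barrier in electronic energy above the minimum at the reactant end of the path at ωB97M-V/def2-TZVP//B3LYP-D3(BJ)/def2-SVP in the gas phase that comes to 58.2 kcal/mol. As to the height, the blind forecast of 50.0 kcal/mol for the barrier in electronic energy above the minimum at the reactant end of the path at B3LYP-D3(BJ)/def2-SVP in the gas phase was 10.0 kcal/mol too low. The location of the summit is the second matter: the blind forecast that the transition state would be late does not hold: judged by how far the bond changes have come, the transition state is central.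

Beyond the saddle point the same three contacts are worth reading again, now with H7 between its two carbon partners. In the calculation, at 52% of the stretch of the path in which the bonds change the electronic energy at B3LYP-D3(BJ)/def2-SVP in the gas phase is 55.9 kcal/mol above the minimum at the reactant end of the path, with C2-H7 at 1.20 Å (bond order 0.65), C7-H7 at 1.50 Å (0.26), C7-C2 at 1.88 Å (0.36).

There remain the sequence of the bond changes and the form of the path. The blind forecast that C7-C2 would change before C7-H7 along the path gets no firm call, and the printed numbers point both ways: the bond orders put C7-C2 slightly ahead near the reactant end, but C7-H7 ahead beyond the saddle point. Regarding the number of phases, the forecast that the path would run in two stages does not hold: along the path the bonds change in one stage.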